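`Br[c:7]1o[cH:9][cH:6][cH:3]1.O=C(C(F)(F)F)[CH:4]=[CH2:2]`

Look at the ring of six reacting atoms at the saddle point: C7, C3, C6 and C9 come from the bromofuran `Brc1ccco1`, while C2 and C4 come from the vinyl ketone `C=CC(=O)C(F)(F)F`. With labels, the whole step is `Br[c:7]1o[cH:9][cH:6][cH:3]1.O=C(C(F)(F)F)[CH:4]=[CH2:2]>>O=C(C(F)(F)F)[C@H:4]1[C@H:9]2O[C@:7](Br)([CH:3]=[CH:6]2)[CH2:2]1`.

What must happen inside that ring? You can read it off the drawings. C7-C2 forms and C9-C4 forms. C7-C3 drops to a single bond, and C6-C9 drops to a single bond as well. C3-C6 rises to a double bond. C2-C4 drops to a single bond. C7 carries the bromine, and C4 carries the trifluoroacetyl group; both groups stay on their carbons in the product `O=C([C@@H:4]1[CH2:2][C@@:7]2(Br)[CH:3]=[CH:6][C@@H:9]1O2)C(F)(F)F`, where the furan oxygen bridges C7 and C9. The saddle point located for this step is the exo one, with the enone s-cis. All stationary points were optimised at B3LYP-D3(BJ)/def2-SVP; the other levels are single points on those structures.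

Now you have questions that no drawing answers. How high is the barrier at the geometry's own level? What do the other levels make of it? A convention before any energy: what follows is electronic energy at B3LYP-D3(BJ)/def2-SVP in the gas phase wherever nothing else is named, with each barrier counted from the separated molecules.

Take the barriers one level after another. At the geometry's own level the calculation finds a 10.3 kcal/mol barrier in electronic energy above the separated molecules at B3LYP-D3(BJ)/def2-SVP in the gas phase. Next on your page goes a 19.4 kcal/mol barrier in electronic energy above the separated molecules at B3LYP/def2-SVP//B3LYP-D3(BJ)/def2-SVP in the gas phase. The third entry is an 11.9 kcal/mol barrier in electronic energy above the separated molecules at M06-2X/6-31G(d)//B3LYP-D3(BJ)/def2-SVP in the gas phase.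

And the energy of the reaction itself? The optimisation level yields a reaction energy of -12.5 kcal/mol in electronic energy between the separate, relaxed molecules of the two sides at B3LYP-D3(BJ)/def2-SVP in the gas phase. Beside it stands a reaction energy of -4.0 kcal/mol in electronic energy between the separate, relaxed molecules of the two sides at B3LYP/def2-SVP//B3LYP-D3(BJ)/def2-SVP in the gas phase. The remaining value is a reaction energy of -18.9 kcal/mol in electronic energy between the separate, relaxed molecules of the two sides at M06-2X/6-31G(d)//B3LYP-D3(BJ)/def2-SVP in the gas phase.

How do the barriers stand against the geometry's own level? Keep the same order of levels. In electronic energy in the gas phase, the change from B3LYP-D3(BJ)/def2-SVP to B3LYP/def2-SVP//B3LYP-D3(BJ)/def2-SVP raises the barrier, counted from the separated molecules, by 9.1 kcal/mol. In electronic energy in the gas phase, the change from B3LYP-D3(BJ)/def2-SVP to M06-2X/6-31G(d)//B3LYP-D3(BJ)/def2-SVP raises the barrier, counted from the separated molecules, by 1.6 kcal/mol.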